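A: Two bonds have to be made in `CCO[C:7](/[CH:6]=[CH:1]/CCC[CH:4]=[CH2:8])=[CH2:9]>>CCO[C:7]1=[CH:6][C@@H:1]2CCC[C@@H:4]2[CH2:8][CH2:9]1`: C1-C4 and C9-C8. The drawing breaks none outright. C1-C6, C7-C9 and C4-C8 each drop to a single bond, and C6-C7 rises to a double bond.

B: What does that close?

A: A six-membered ring through C1, C6, C7, C9, C8 and C4, fused to a five-membered ring through the three methylene groups between C1 and C4. The ethoxy group stays on C7. The step drawn here, read from left to right, is an intramolecular Diels-Alder reaction.

B: Where was the geometry found?

A: The saddle point and the minima on both sides were optimised at B3LYP-D3(BJ)/def2-SVP, in the gas phase. The saddle point has a cis ring fusion. Every other level is a single point on those geometries.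

B: Then what is open: how high is the barrier at each level, and how far does the number differ from level to level?

A: One convention to begin with: unless something else is named, an energy here is an electronic energy at B3LYP-D3(BJ)/def2-SVP in the gas phase and a barrier is counted from the reactant at its lowest located minimum.

B: Go through the other levels by name. What does going to B3LYP/6-31G(d) do to the barrier?

A: With B3LYP-D3(BJ)/def2-SVP as the reference, B3LYP/6-31G(d)//B3LYP-D3(BJ)/def2-SVP gives a barrier, counted from the reactant at its lowest located minimum, that is 5.1 kcal/mol higher, in electronic energy in the gas phase.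

B: And M06-2X/6-311+G(d,p), then M06-2X/6-31G(d)?

A: With B3LYP-D3(BJ)/def2-SVP as the reference, M06-2X/6-311+G(d,p)//B3LYP-D3(BJ)/def2-SVP gives a barrier, counted from the reactant at its lowest located minimum, that is 4.3 kcal/mol higher, in electronic energy in the gas phase. With B3LYP-D3(BJ)/def2-SVP as the reference, M06-2X/6-31G(d)//B3LYP-D3(BJ)/def2-SVP gives a barrier, counted from the reactant at its lowest located minimum, that is 2.3 kcal/mol higher, in electronic energy in the gas phase.

B: And the last two names?

A: With B3LYP-D3(BJ)/def2-SVP as the reference, ωB97X-D/def2-SVP//B3LYP-D3(BJ)/def2-SVP gives a barrier, counted from the reactant at its lowest located minimum, that is 4.0 kcal/mol higher, in electronic energy in the gas phase. With B3LYP-D3(BJ)/def2-SVP as the reference, ωB97X-D/def2-TZVP//B3LYP-D3(BJ)/def2-SVP gives a barrier, counted from the reactant at its lowest located minimum, that is 6.5 kcal/mol higher, in electronic energy in the gas phase.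

B: Now the barriers themselves, in that order.

A: In the calculation, with the saddle point and the minima on both sides kept as optimised at B3LYP-D3(BJ)/def2-SVP, the barrier in electronic energy above the reactant at its lowest located minimum in the gas phase comes to 26.9 kcal/mol at B3LYP-D3(BJ)/def2-SVP, 32.0 kcal/mol at B3LYP/6-31G(d), 31.2 kcal/mol at M06-2X/6-311+G(d,p), 29.2 kcal/mol at M06-2X/6-31G(d), 30.9 kcal/mol at ωB97X-D/def2-SVP and 33.4 kcal/mol at ωB97X-D/def2-TZVP.

B: What lies between reactant and product, taken in the same order?

A: The calculation arrives at a reaction energy that comes to -34.4 kcal/mol in electronic energy between the reactant and the product, each at its lowest located minimum at B3LYP-D3(BJ)/def2-SVP in the gas phase. On the next name the step has a reaction energy that comes to -31.6 kcal/mol in electronic energy between the reactant and the product, each at its lowest located minimum at B3LYP/6-31G(d)//B3LYP-D3(BJ)/def2-SVP in the gas phase.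

B: And the remaining four?

A: The step has a reaction energy that comes to -35.6 kcal/mol in electronic energy between the reactant and the product, each at its lowest located minimum at M06-2X/6-311+G(d,p)//B3LYP-D3(BJ)/def2-SVP in the gas phase. Then comes a reaction energy that comes to -40.0 kcal/mol in electronic energy between the reactant and the product, each at its lowest located minimum at M06-2X/6-31G(d)//B3LYP-D3(BJ)/def2-SVP in the gas phase. Next stands a reaction energy that comes to -42.5 kcal/mol in electronic energy between the reactant and the product, each at its lowest located minimum at ωB97X-D/def2-SVP//B3LYP-D3(BJ)/def2-SVP in the gas phase. The end of the series is a reaction energy that comes to -36.9 kcal/mol in electronic energy between the reactant and the product, each at its lowest located minimum at ωB97X-D/def2-TZVP//B3LYP-D3(BJ)/def2-SVP in the gas phase.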